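The forecaster's first thought on seeing the structures was that the carbonyl pi bond should be strong.

The structures belong to this step: `C/[CH:9]=[CH:5]/[CH:3]=[CH2:6].FC(F)(F)c1cccc([CH:7]=[O:8])c1>>C[C@H:9]1[CH:5]=[CH:3][CH2:6][O:8][C@H:7]1c1cccc(C(F)(F)F)c1`. Partner A is `[CH2:6]=[CH:3]/[CH:5]=[CH:9]/C`, which bears C3, C5, C6 and C9, and partner B is `[O:8]=[CH:7]c1cccc(C(F)(F)F)c1`, which bears C7 and O8. C9 bears the methyl group and C6 is the methylene end of the diene chain, while C7 and O8 make up the aldehyde group of partner B, whose aryl ring carries a trifluoromethyl group. Reading the drawing, C9-C7 forms and C6-O8 forms, so a six-membered ring closes through C9, C5, C3, C6, O8 and C7. C5-C3 rises to a double bond, C9-C5 and C3-C6 drop to single bonds, and C7-O8 drops to a single bond. The step drawn here, read from left to right, is a hetero-Diels-Alder reaction of a diene with a heterodienophile.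

What should the climb cost? The forecaster reasoned that the strong carbonyl pi bond would weigh on the barrier. It judged that the electronic match between the diene and the aldehyde would be only moderate. It expected the trifluoromethyl group to lower the carbonyl acceptor orbital and help somewhat. The forecaster thought that an aryl group could not compete with a strongly activating substituent. The forecaster concluded that these points would fix a figure for the barrier.

How even should the two new bonds be? The forecaster reasoned that C7 would be the electrophilic end of the carbonyl group. It thought, probably mistakenly, that the methyl group on C9 would raise the nucleophilicity of that terminus; such a group mainly raises that of the far terminus, C6. On the forecaster's premise, C9-C7 should run ahead of C6-O8 and be the shorter of the two. The forecaster expected C6-O8 to trail at a long distance, because the oxygen end would be the weaker partner in bond formation.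

What should the transition state look like as a whole? The forecaster judged that charge polarization and long forming bonds would balance the barrier and mark a central transition state.

Now the calculation, and the height of the climb. The setting, unless another is named: electronic energy, ωB97M-V/def2-TZVP//B3LYP-D3(BJ)/def2-SVP, the gas phase, with a barrier measured from the separated molecules. Level after level on the same structures (the saddle point and the minima on both sides, from B3LYP-D3(BJ)/def2-SVP), the barrier in electronic energy above the separated molecules in the gas phase reads 19.1 kcal/mol at B3LYP-D3(BJ)/def2-SVP, 29.9 kcal/mol at B3LYP/6-31G(d), 23.1 kcal/mol at B3LYP-D3(BJ)/def2-TZVP, 23.8 kcal/mol at M06-2X/def2-TZVP and 24.5 kcal/mol at ωB97M-V/def2-TZVP. The blind forecast of 24.0 kcal/mol for the barrier in electronic energy above the separated molecules at ωB97M-V/def2-TZVP//B3LYP-D3(BJ)/def2-SVP in the gas phase proved 0.5 kcal/mol too low, which counts as a hit.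

What lies at the other end of the step? Between the two sides the calculation arrives at a -24.0 kcal/mol reaction energy between the separate, relaxed molecules of the two sides, in electronic energy at ωB97M-V/def2-TZVP//B3LYP-D3(BJ)/def2-SVP in the gas phase.

Which frontier orbitals of the two partners stand nearest each other? Partner A has the HOMO of partner A at -6.2 eV at B3LYP-D3(BJ)/def2-SVP and the LUMO of partner A at -0.8 eV at B3LYP-D3(BJ)/def2-SVP. Partner B has the HOMO of partner B at -7.5 eV at B3LYP-D3(BJ)/def2-SVP and the LUMO of partner B at -2.3 eV at B3LYP-D3(BJ)/def2-SVP. The gap from the HOMO of partner A to the LUMO of partner B at B3LYP-D3(BJ)/def2-SVP, 3.8 eV, is smaller than the gap from the HOMO of partner B to the LUMO of partner A at B3LYP-D3(BJ)/def2-SVP, 6.7 eV.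

Next comes the geometry of the saddle point. For the carbon-carbon bond the optimised structure has a C9-C7 distance of 2.13 Å at the transition state. The forecast of 2.05 Å for C9-C7 proved 0.08 Å too short, which counts as a hit. The carbon-oxygen bond comes out with a C6-O8 distance of 1.91 Å. The forecast of 2.45 Å for C6-O8 proved 0.54 Å too long. Down the path, the product end has a C9-C7 distance of 1.56 Å at the product end of the path and a C6-O8 distance of 1.42 Å.

The charges are IAO charges and the bond orders are of Wiberg's kind, in the IAO basis, at B3LYP-D3(BJ)/def2-SVP. With those measures, how far have the two new bonds come at the saddle point? The bond order of C9-C7 at the transition state, 0.42, and that of C6-O8, 0.44, are about the same. In terms of progress, C9-C7 stands at 44% of its change in bond order at the transition state, and C6-O8 stands at 46% of its change in bond order. On average the two forming bonds stand at 45% of their change in bond order. The carbon chain of partner A carries a bond order of 1.46 for C5-C3, a bond order of 1.38 for C9-C5 and a bond order of 1.40 for C3-C6. The carbonyl bond shows a bond order of 1.39 for C7-O8. Over the whole path, along the path the bonds change in one stage. C6-O8 and C9-C7 are about equally far along at the transition state. The blind forecast that the transition state would be central holds: the transition state is central.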